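How far does one ring bond have to open before this ring gives way, and what does the opening cost? Take the step as drawn: `C[C:7]1=[CH:6][C:1](=O)[C@@H:8]1c1ccncc1>>C/[C:7]([CH:6]=[C:1]=O)=[CH:8]/c1ccncc1`. The step drawn here, read from left to right, is an electrocyclic ring opening of a cyclobutenone to a vinylketene.

Start with the left-hand structure. It is a four-membered ring with a carbonyl group in it and one carbon-carbon double bond. Walk round the ring with the labels: C1 carries the carbonyl oxygen, C6 a hydrogen, C7 the methyl group, and C8 a hydrogen and the pyridine ring. What has to change on the way to the right-hand structure? One bond breaks, C1-C8, and the ring is open. C1-C6 rises to a double bond, C7-C8 rises to a double bond, and C6-C7 drops to a single bond. Note the neighbours of the breaking bond as well: the pyridine ring stands on C8, at one of its ends, and the carbonyl oxygen on C1, at the other.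

That leaves three questions for the calculation. Does C1-C8 go on its own, or do the other bonds shift along with it? Where on the path does the saddle point lie? And how do the two ends of the breaking bond share the charge?

Bond orders are Wiberg bond orders in the IAO basis and charges are IAO charges, at B3LYP-D3(BJ)/def2-SVP. Begin with the ring bond itself. The optimised reactant has C1-C8 measuring 1.59 Å at the reactant end of the path, and the transition state has C1-C8 measuring 2.17 Å at the transition state. How much of that bond remains there? The saddle point carries a bond order of 0.36 for C1-C8, and C1-C8 has made 62% of its change in bond order. And the bonds around it? The same saddle point shows a bond order of 1.32 for C1-C6, a bond order of 1.26 for C7-C8 and a bond order of 1.42 for C6-C7. Where does that place it on the path? The saddle point is late, and the path runs in one stage.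

Now the two ends of the breaking bond. The reactant shows C1 with a charge of 0.38 e at the reactant end of the path and C8 with a charge of -0.17 e. The transition state shows C1 with a charge of 0.42 e at the transition state and C8 with a charge of -0.24 e.

What remains is the cost. The level is ωB97M-V/def2-TZVP//B3LYP-D3(BJ)/def2-SVP in the gas phase, the energies are given in free energy (harmonic, 1 M) and a barrier is counted from the minimum at the reactant end of the path, unless something else is named. Level after level on the same structures (the saddle point and the minima on both sides, from B3LYP-D3(BJ)/def2-SVP), the barrier in free energy (harmonic, 1 M) above the minimum at the reactant end of the path in the gas phase reads 22.7 kcal/mol at B3LYP-D3(BJ)/def2-SVP, 23.8 kcal/mol at B3LYP/6-31G(d), 21.2 kcal/mol at B3LYP-D3(BJ)/def2-TZVP, 27.1 kcal/mol at M06-2X/6-31G(d) and 26.5 kcal/mol at ωB97M-V/def2-TZVP. And where does the step end? The open chain closes the path with a -0.6 kcal/mol reaction energy at ωB97M-V/def2-TZVP//B3LYP-D3(BJ)/def2-SVP in the gas phase, in free energy (harmonic, 1 M), between the minima at the two ends of the path.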